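Four atoms make up the ring at the saddle point of this step, and the reaction as drawn says which ones: `C=[C:2](C)[C@@H:3](O)[CH2:9][CH:6]=O>>O[CH:3]=[CH2:9].C=[C:2](C)[CH:6]=O`. They are C2, C3, C9 and C6. Check each link on the left side. C3 carries the hydroxyl group and is bonded to C2, the alkene carbon that bears the methyl group, and to C9, a methylene carbon. C9 is in turn bonded to C6, the aldehyde carbon. The right side holds two molecules: C3 and C9 stand in `[CH2:9]=[CH:3]O`, and C6 is bonded to C2 in `C=[C:2](C)[CH:6]=O`. So C2-C6 forms, C3-C2 breaks, C9-C6 breaks and C3-C9 rises to a double bond.

Before any number for this change can be used, one thing has to be known: at which level does it stand? The geometries come from B3LYP-D3(BJ)/def2-SVP: the saddle point and the minima on both sides were optimised there, and every other level named here is a single point on those geometries. The ground for counting has to be fixed as well. Barriers are counted from the minimum at the reactant end of the path; unless something else is named they are given in electronic energy, in the gas phase, at B3LYP-D3(BJ)/def2-SVP.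

Two questions are open. What does going to each other level do to this barrier, and what are the barriers themselves? Start with the dispersion term. At B3LYP-D3(BJ)/def2-SVP, in electronic energy, the D3(BJ) dispersion term moves the barrier, counted from the minimum at the reactant end of the path, by 0.8 kcal/mol, which counts as about the same. What does the next level do? Going from B3LYP-D3(BJ)/def2-SVP to M06-2X/def2-TZVP//B3LYP-D3(BJ)/def2-SVP, in electronic energy in the gas phase, raises the barrier, counted from the minimum at the reactant end of the path, by 4.0 kcal/mol. And the one after it? Going from B3LYP-D3(BJ)/def2-SVP to ωB97M-V/def2-TZVP//B3LYP-D3(BJ)/def2-SVP, in electronic energy in the gas phase, raises the barrier, counted from the minimum at the reactant end of the path, by 4.5 kcal/mol.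

A shift is only a difference, and what has to be known now is the height itself. The step faces a 75.3 kcal/mol barrier in electronic energy above the minimum at the reactant end of the path at B3LYP-D3(BJ)/def2-SVP in the gas phase. Next stands a 76.1 kcal/mol barrier in electronic energy above the minimum at the reactant end of the path at B3LYP/def2-SVP//B3LYP-D3(BJ)/def2-SVP in the gas phase. Then comes a 79.3 kcal/mol barrier in electronic energy above the minimum at the reactant end of the path at M06-2X/def2-TZVP//B3LYP-D3(BJ)/def2-SVP in the gas phase. The last of the four is a 79.8 kcal/mol barrier in electronic energy above the minimum at the reactant end of the path at ωB97M-V/def2-TZVP//B3LYP-D3(BJ)/def2-SVP in the gas phase.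

One question remains: how do the two ends of the path lie to one another? The step closes with a reaction energy in electronic energy between the minima at the two ends of the path at B3LYP-D3(BJ)/def2-SVP in the gas phase that comes to 11.8 kcal/mol. Beside it stands a reaction energy in electronic energy between the minima at the two ends of the path at B3LYP/def2-SVP//B3LYP-D3(BJ)/def2-SVP in the gas phase that comes to 10.5 kcal/mol. Then come a reaction energy in electronic energy between the minima at the two ends of the path at M06-2X/def2-TZVP//B3LYP-D3(BJ)/def2-SVP in the gas phase that comes to 13.6 kcal/mol and a reaction energy in electronic energy between the minima at the two ends of the path at ωB97M-V/def2-TZVP//B3LYP-D3(BJ)/def2-SVP in the gas phase that comes to 14.5 kcal/mol.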